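Which bonds change in the step `CC(C)C/[N:1]=[C:8](\C)[N-:4][N+:9]#[C:2]C>>CC(C)C[n:1]1[c:2](C)[n:9][n:4][c:8]1C`, and how high is its barrier? As drawn, from left to right, this step is a ring closure of an N-imidoyl nitrile imine to a 4H-1,2,4-triazole. In the reactant `C[C:2]#[N+:9][N-:4]/[C:8](C)=[N:1]/CC(C)C`, N1 bears an isobutyl group and is double-bonded to C8. C8 bears a methyl group and is joined by a single bond to N4, which carries the formal negative charge. N4 is bonded to N9, which carries the formal positive charge and is triple-bonded to C2, and C2 bears the second methyl group. These five atoms form an open chain with N1 and C2 at its ends. The bond that forms is C2-N1, which joins those ends and closes the five-membered ring of the product `C[c:8]1[n:4][n:9][c:2](C)[n:1]1CC(C)C`. In a Kekulé drawing of that product, C8-N1 drops to a single bond, N4-C8 rises to a double bond, and C2-N9 goes from a triple to a double bond. N1 now carries the isobutyl group and two ring bonds, and neither N4 nor N9 bears a formal charge. Both barriers count from the reactant at its lowest located minimum, at B3LYP-D3(BJ)/def2-SVP in the gas phase, with geometries and harmonic frequencies of that level; in this class one molecule passes through the saddle point. To the electronic barrier is added the change in zero-point energy, the energy that a molecule's vibrations keep even at absolute zero. In electronic energy the barrier is 4.8 kcal/mol, with zero-point energy 4.4 kcal/mol: this step's correction comes to -0.4 kcal/mol. Counted over 33 of the class's steps, the correction has a median of -0.5 kcal/mol; the middle four fifths reach from -0.7 kcal/mol to -0.4 kcal/mol; the step told here lies at the upper end of that range. With only the electronic barrier of a further step in hand: take off 0.5 kcal/mol, keep 0.2 kcal/mol as margin; at least four of five counted steps lay inside. Here: 4.8 kcal/mol less 0.5 kcal/mol leaves 4.3 kcal/mol, against 4.4 kcal/mol computed: 0.1 kcal/mol apart, inside the margin.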